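How high is the barrier when the amine on an aryl ring closes onto a gold-held alkyne? The step reads: `[Au+:2]<-1(<-[P:4](C(C)C)(C(C)C)C(C)C)<-[C:1](c2cc(ccc2[NH2:5])N2CCN(c3ccccc3)CC2)#[C:3]1C>>[Au:2]([C:1]1c2c([NH2+:5][C:3]=1C)ccc(c2)N1CCN(CC1)c1ccccc1)<-[P:4](C(C)C)(C(C)C)C(C)C`. At the start, Au2 holds the alkyne C1-C3 side-on. C3 carries a methyl group, and C1 carries a benzene ring with the amine N5 on the neighbouring ring carbon and, para to N5, a piperazine ring whose far nitrogen bears a phenyl group. The ligands on Au2 at the start include triisopropylphosphine. What happens here is the closure of a five-membered ring by a neighbouring heteroatom on a gold-bound alkyne. In the drawing C3-N5 forms while Au2-C3 breaks. Behind energies and coordinates stands OrbMol v2 (a neural network potential). The whole is a singly charged cation, taken without a counterion.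

The forecaster had the drawing, the kind of step, the method and a note on the starting form, but no number. The forecaster took the strong, bulky phosphine, set opposite the alkyne, as a mainly electronic influence: it tempered the cationic gold, yet the metal still polarised the alkyne, and it helped the metal slip toward a firm sigma bond to C1. The forecaster reasoned that, as Au2 slid toward C1, C3 became the electrophilic end, its positive charge stabilised by the methyl group, while the aryl group on C1 suited the metal's final position. It judged that the piperazine donor para to N5 made the amine a better nucleophile, which argued for a reduced barrier and an early saddle point. Against this stood the strain of the endo closure, in which the linear alkyne had to bend hard and the nitrogen's lone pair had to turn out of conjugation with the ring, and the forecaster settled on a moderate barrier rather than a negligible one. It reasoned that the product traded a carbon-carbon pi bond for a carbon-nitrogen sigma bond and gained a strong vinyl gold bond, but that the charge localised on a non-aromatic ammonium centre in the gas phase, which left the step only moderately downhill. At the transition state the forecaster pictured C3-N5 still well above its final length and Au2-C3 clearly stretched.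

OrbMol v2 approximates ωB97M-V/def2-TZVPD, and a small network taught at that level on like steps corrected its electronic energies. Zero-point energy is left out of the electronic energies. The measure is gas-phase electronic energy, from the first minimum. The closure meets a 10.2 kcal/mol barrier. The barrier comes from a single initial conformer. For the barrier the guess was 13.0 kcal/mol, 2.8 kcal/mol too high. The second minimum sits 11.8 kcal/mol below the first, leaving 22.0 kcal/mol for the reverse step. On the end minus the start the forecaster named -9.0 kcal/mol, which is 2.8 kcal/mol too high. C3-N5 is 2.35 Å at the top and 1.52 Å at the finish. On C3-N5 at the saddle point the forecaster said 2.02 Å, which is 0.33 Å too short. Au2-C1 stands at 2.11 Å at the top, against 2.27 Å at the outset and 2.07 Å at the finish. C1-C3 passes from 1.23 Å at the outset to 1.25 Å at the top and to 1.33 Å at the finish. The angle Au2-C1-C3 runs from 75° through 105° at the top to 128°. At the top the angle P4-Au2-C1 is 175°, at the finish 178°. Au2-P4 is 2.31 Å at the outset, 2.31 Å at the top and 2.32 Å at the finish. At the top Au2-C3 measures 2.73 Å; it is 2.29 Å at the outset and 3.07 Å at the finish. The forecast of 2.62 Å for Au2-C3 at the saddle point turned out 0.11 Å too short.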